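`[CH:4]#[N+:1][O-:8].C1CC[C:9](=[S:3])C1`

At the saddle point of this step the reacting atoms form a ring of five atoms, C4, N1, O8, C9 and S3, and the step as drawn is `[CH:4]#[N+:1][O-:8].C1CC[C:9](=[S:3])C1>>C1CC[C:9]2(C1)[O:8][N:1]=[CH:4][S:3]2`. The step drawn here, read from left to right, is a 1,3-dipolar cycloaddition of a nitrile oxide to a thiocarbonyl group.

Read the left side first. In the nitrile oxide, C4 carries one hydrogen and a triple bond to N1, N1 carries the formal positive charge, and O8 on N1 carries the formal negative charge. In the partner, C9 belongs to a ring of five carbons and holds S3 by a double bond. Two bonds form, C4-S3 and O8-C9. S3-C9 drops to a single bond. C4-N1, a triple bond on the left, is drawn as a double bond on the right. In the product C9 is shared by two rings and bears both O8 and S3.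

How high is the barrier to this ring closure, and how far does the number differ from level to level? What does the dispersion term do to it? And how far does the reaction energy differ?

The saddle point and the minima on both sides were optimised at B3LYP-D3(BJ)/def2-SVP, in the gas phase. Every other level here is a single-point energy on those same structures. Unless something else is named, an energy here is an electronic energy at B3LYP-D3(BJ)/def2-SVP in the gas phase, and a barrier is counted from the complex of the two partners.

Take the dispersion term first. At B3LYP-D3(BJ)/def2-SVP, in electronic energy, the D3(BJ) dispersion term lowers the barrier, counted from the complex of the two partners, by 1.8 kcal/mol. The basis set comes next, and going from B3LYP-D3(BJ)/def2-SVP to B3LYP-D3(BJ)/def2-TZVP//B3LYP-D3(BJ)/def2-SVP, in electronic energy in the gas phase, moves the barrier, counted from the complex of the two partners, by 0.5 kcal/mol, which counts as about the same. A change of functional follows, on the basis set of the optimisation: going from B3LYP-D3(BJ)/def2-SVP to PBE0-D3(BJ)/def2-SVP//B3LYP-D3(BJ)/def2-SVP, in electronic energy in the gas phase, moves the barrier, counted from the complex of the two partners, by 0.4 kcal/mol, which counts as about the same. With the basis set changed too, going from B3LYP-D3(BJ)/def2-SVP to PBE0-D3(BJ)/def2-TZVP//B3LYP-D3(BJ)/def2-SVP, in electronic energy in the gas phase, moves the barrier, counted from the complex of the two partners, by 0.1 kcal/mol, which counts as about the same. One further functional remains, and going from B3LYP-D3(BJ)/def2-SVP to M06-2X/def2-TZVP//B3LYP-D3(BJ)/def2-SVP, in electronic energy in the gas phase, raises the barrier, counted from the complex of the two partners, by 4.5 kcal/mol.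

Now the barriers themselves, in that same order. The series opens with a barrier in electronic energy above the complex of the two partners at B3LYP-D3(BJ)/def2-SVP in the gas phase that comes to 8.8 kcal/mol. Next stands a barrier in electronic energy above the complex of the two partners at B3LYP/def2-SVP//B3LYP-D3(BJ)/def2-SVP in the gas phase that comes to 10.6 kcal/mol. Then comes a barrier in electronic energy above the complex of the two partners at B3LYP-D3(BJ)/def2-TZVP//B3LYP-D3(BJ)/def2-SVP in the gas phase that comes to 9.3 kcal/mol. The step then shows a barrier in electronic energy above the complex of the two partners at PBE0-D3(BJ)/def2-SVP//B3LYP-D3(BJ)/def2-SVP in the gas phase that comes to 8.4 kcal/mol. Beside that stands a barrier in electronic energy above the complex of the two partners at PBE0-D3(BJ)/def2-TZVP//B3LYP-D3(BJ)/def2-SVP in the gas phase that comes to 8.7 kcal/mol. The series closes with a barrier in electronic energy above the complex of the two partners at M06-2X/def2-TZVP//B3LYP-D3(BJ)/def2-SVP in the gas phase that comes to 13.3 kcal/mol.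

The ring product at the far end of the path has its own series, taken in the same order. It opens with a -32.2 kcal/mol reaction energy in electronic energy between the minima at the two ends of the path at B3LYP-D3(BJ)/def2-SVP in the gas phase. Next stands a -30.6 kcal/mol reaction energy in electronic energy between the minima at the two ends of the path at B3LYP/def2-SVP//B3LYP-D3(BJ)/def2-SVP in the gas phase. Then comes a -32.0 kcal/mol reaction energy in electronic energy between the minima at the two ends of the path at B3LYP-D3(BJ)/def2-TZVP//B3LYP-D3(BJ)/def2-SVP in the gas phase. The step then shows a -38.4 kcal/mol reaction energy in electronic energy between the minima at the two ends of the path at PBE0-D3(BJ)/def2-SVP//B3LYP-D3(BJ)/def2-SVP in the gas phase. Beside that stands a -39.8 kcal/mol reaction energy in electronic energy between the minima at the two ends of the path at PBE0-D3(BJ)/def2-TZVP//B3LYP-D3(BJ)/def2-SVP in the gas phase. The series closes with a -38.3 kcal/mol reaction energy in electronic energy between the minima at the two ends of the path at M06-2X/def2-TZVP//B3LYP-D3(BJ)/def2-SVP in the gas phase.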